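`Fc1ccc([CH2:3]/[CH:9]=[CH:2]\[CH:10]=[CH:6]/[CH:5]=[CH2:4])cc1>>Fc1ccc(/[CH:3]=[CH:9]/[CH:2]=[CH:10]\[CH:6]=[CH:5]/[CH3:4])cc1`

`CCOC(=O)[CH2:3]/[CH:9]=[CH:2]\[CH:10]=[CH:6]/[CH:5]=[CH2:4]>>CCOC(=O)/[CH:3]=[CH:9]/[CH:2]=[CH:10]\[CH:6]=[CH:5]/[CH3:4]`

As drawn, from left to right, either reaction is a [1,7]-sigmatropic hydrogen shift.

In the 4-fluorophenyl member and the ethoxycarbonyl member alike, the reactant holds an open chain of seven carbon atoms, running C3, C9, C2, C10, C6, C5, C4. Its double bonds are C9-C2, C10-C6 and C5-C4, so the chain carries three conjugated double bonds and ends at C4 in a terminal methylene group. C3 is the saturated carbon at the other end; it bears H3, a second hydrogen and the one group that differs. The same bonds change in both reactions. The H3-C4 bond forms and the H3-C3 bond breaks, so H3 passes from one end of the chain to the other. C3-C9, C2-C10 and C6-C5 each rise to a double bond; C9-C2, C10-C6 and C5-C4 each drop to a single bond. The changed group sits on C3, a reacting atom, the one whose bond to H3 breaks. In the 4-fluorophenyl member it is a benzene ring with fluorine para to the chain, joined through a ring carbon; in the ethoxycarbonyl member it is an ethyl ester, joined through its carbonyl carbon. Each product is again an open triene, now with a methyl group at C4 and with the group on the double-bonded carbon C3.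

At 1.0 kcal/mol or less a gap counts as too close to call; the energies at both levels rest on the geometries optimised at B3LYP-D3(BJ)/def2-SVP; both members' barriers are counted from the reactant at its lowest located minimum; the kind of energy and the medium stay the same throughout: electronic energy, in the gas phase. The 4-fluorophenyl member comes to a barrier of 20.8 kcal/mol at B3LYP/def2-SVP, the ethoxycarbonyl member to one of 19.3 kcal/mol, a gap of 1.5 kcal/mol with the ethoxycarbonyl member as the lower. The barriers at B3LYP-D3(BJ)/def2-SVP are 18.2 kcal/mol for the 4-fluorophenyl member and 17.5 kcal/mol for the ethoxycarbonyl member, a gap of 0.7 kcal/mol: too close to call. From B3LYP/def2-SVP to B3LYP-D3(BJ)/def2-SVP the 4-fluorophenyl member's barrier moves by -2.6 kcal/mol and the ethoxycarbonyl member's by -1.8 kcal/mol; with its sign, as the ethoxycarbonyl member's barrier less the 4-fluorophenyl member's, the gap reads -1.5 kcal/mol and then -0.7 kcal/mol: a move of 0.8 kcal/mol. For the 164 pairs counted in this class, which 66 reactions make up, a gap moves by 0.3 kcal/mol in the median where a barrier moves by 2.3 kcal/mol (sizes alone), and by 0.5 kcal/mol or less in eight pairs of ten; of the 94 pairs whose gap is called at B3LYP/def2-SVP, the order at B3LYP-D3(BJ)/def2-SVP is the same in 88, the reverse in 1 and too close to call in 5; this pair is among those counted. When a further pair of the class is taken up, the gap at B3LYP/def2-SVP stands for the gap at B3LYP-D3(BJ)/def2-SVP, give or take 0.5 kcal/mol in eight cases of ten; a barrier by itself moves by 2.3 kcal/mol in the median, at least twice as far as a gap (0.3 kcal/mol); the 0.5 kcal/mol comes from the spread of the gaps' moves and says nothing of the error of either level. The gap of this pair moves by 0.8 kcal/mol, which lies beyond the 0.5 kcal/mol that covers eight cases of ten; the pair's order, called at B3LYP/def2-SVP, comes too close to call at B3LYP-D3(BJ)/def2-SVP.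

How often such an estimate holds was counted on some computed cases of the class; for further cases it may hold less often.

With the geometries unchanged, a better level, ωB97M-V/def2-TZVP, gives barriers of 25.2 kcal/mol for the 4-fluorophenyl member and 24.3 kcal/mol for the ethoxycarbonyl member.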